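`Cl[c:9]1o[cH:1][cH:5][cH:4]1.Fc1cc(F)cc([CH:6]=[O:7])c1`

Start at the furan, `Cl[c:9]1[cH:4][cH:5][cH:1]o1`: C9 carries the chlorine and the ring oxygen, and C1 is the hydrogen-bearing carbon on the other side of that oxygen. Its partner is an aryl aldehyde with C6 as the carbonyl carbon and O7 as the carbonyl oxygen. One member uses `O=Cc1cc(F)cc(F)c1`, the other `O=Cc1ccccc1Cl`. Drawn for the 3,5-difluorophenyl member, the step is `Cl[c:9]1o[cH:1][cH:5][cH:4]1.Fc1cc(F)cc([CH:6]=[O:7])c1>>Fc1cc(F)cc([C@H:6]2[C@:9]3(Cl)O[C@@H:1]([CH:5]=[CH:4]3)[O:7]2)c1`. Two bonds form: C9-C6 and C1-O7. C6-O7 drops to a single bond, and C4-C5 rises to a double bond.

What differs between the members? The aryl group on C6 differs, and C6 is an atom that gains a bond. In the 3,5-difluorophenyl group both fluorines stand meta to the ring carbon bonded to C6. In the 2-chlorophenyl group the chlorine stands ortho to that ring carbon.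

What should this change do to the barrier? The forecaster reasoned that the electron poverty of the carbonyl would drive the reaction. It expected the two meta fluorines to withdraw density by induction and to add no cost near C6. It thought the lone pairs of the ortho chlorine would offset part of its pull. The forecaster expected that chlorine to twist the aryl ring and weaken its conjugation. The forecaster concluded that the 3,5-difluorophenyl member would have the lower barrier. The forecaster guessed the size of the gap as well.

Here the level is ωB97M-V/def2-TZVP//B3LYP-D3(BJ)/def2-SVP in the gas phase, energies are told in electronic energy and a barrier is measured from the separated molecules, save where something else is named. On the order of the two members, the blind forecast that the 3,5-difluorophenyl member would have the lower barrier holds: the barrier in electronic energy above the separated molecules at ωB97M-V/def2-TZVP//B3LYP-D3(BJ)/def2-SVP in the gas phase for the 3,5-difluorophenyl member, 22.1 kcal/mol, is lower than that for the 2-chlorophenyl member, 23.6 kcal/mol. On the size of the gap, the blind forecast of 1.5 kcal/mol for the gap by which the 3,5-difluorophenyl member would lie below the other, both barriers taken in electronic energy above the separated molecules at ωB97M-V/def2-TZVP//B3LYP-D3(BJ)/def2-SVP in the gas phase, came out exactly right, which counts as a hit. Set side by side in the calculation, the barrier in electronic energy above the separated molecules at ωB97M-V/def2-TZVP//B3LYP-D3(BJ)/def2-SVP in the gas phase of the 3,5-difluorophenyl member lies 1.5 kcal/mol below that of the 2-chlorophenyl member.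

What do the two transition states look like? In each member the reacting atoms form a ring of six atoms, and the shape is endo. Bond orders are Wiberg bond orders in the IAO basis and charges are IAO charges, at B3LYP-D3(BJ)/def2-SVP. Going through the two forming bonds and the four atoms they join, the two members are about the same in the mean share of their change in bond order that the two forming bonds have made, the charge on C9, the charge on C1, the charge on C6, the charge on O7 and the synchronicity, all at the transition state. As for the place of this point on the path, the transition state is central in both members.

Where does the step end? Both products carry the new bonds C9-C6 and C1-O7, and the reaction energy in electronic energy between the separate, relaxed molecules of the two sides at ωB97M-V/def2-TZVP//B3LYP-D3(BJ)/def2-SVP in the gas phase for the 2-chlorophenyl member, 1.0 kcal/mol, and that for the 3,5-difluorophenyl member, 0.0 kcal/mol, are about the same.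

A second pair of barriers stands beside the first: the barrier in electronic energy above the separated molecules at B3LYP-D3(BJ)/def2-SVP in the gas phase for the 3,5-difluorophenyl member, 21.2 kcal/mol, is lower than that for the 2-chlorophenyl member, 22.6 kcal/mol.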